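Two groups sit next to the reacting atoms in `C[CH:9]=[N+:6]=[N-:3].COC[C:7]#[N:8]>>COC[C:7]1=[N:8][N:3]=[N:6][C@H:9]1C`: a methyl group on C9 of the diazo compound and a methoxymethyl group on C7 of the nitrile. The step drawn here, read from left to right, is a 1,3-dipolar cycloaddition of a diazo compound to a nitrile. The diazo compound is a chain of three atoms: C9, N6 and N3. C9 carries the methyl group and one hydrogen and is drawn with a double bond to N6. N6 is the central atom of the chain and bears a formal positive charge. N3 is the terminal atom, bears a formal negative charge and is joined to N6 by a second double bond. In the nitrile, C7 and N8 are linked by a triple bond. C7 is also attached to a methylene carbon, which carries the ether oxygen and its methyl group, while N8 is a terminal atom with a lone connection to C7. The methylene carbon and the ether oxygen stand outside the bonds that change, and so does the methyl group on C9. The two ends of the chain pair with the two atoms of the triple bond, C9 with C7 and N3 with N8. Two bonds form in this step: C9-C7, between the two carbons, and N3-N8, between the two nitrogens that were terminal atoms. C9-N6 drops to a single bond. C7-N8, triple in the nitrile, is drawn as a double bond in the product. Between N6 and N3 the drawing shows a double bond on both sides. The product is a neutral ring of C7, N8, N3, N6 and C9, in which C7 bears the methoxymethyl group and C9 is a stereocentre bearing the methyl group and one hydrogen. B3LYP-D3(BJ)/def2-SVP, gas phase, for energies, geometries and harmonic frequencies alike; in this class two molecules meet at the saddle point, and both barriers count from the separated molecules. The energy that vibrations keep at absolute zero, the zero-point energy, differs between starting point and saddle point: that difference is added. The barrier goes from 11.6 kcal/mol in electronic energy to 13.3 kcal/mol with zero-point energy: by +1.7 kcal/mol. 47 reactions counted for the class: a median correction of +1.4 kcal/mol, four in five between +0.9 kcal/mol and +1.8 kcal/mol. Among these reactions a correction of +1.4 kcal/mol brought the electronic barrier to the one with zero-point energy, within a margin of 0.5 kcal/mol, in at least four cases in five. Here: 13.0 kcal/mol by the sum, 13.3 kcal/mol by the calculation: 0.3 kcal/mol apart, inside the margin.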